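In `[CH:9]#[N+:5][CH2-:8].C[C:4](C)=[CH:6]C1CC1>>C[C:4]1(C)[CH2:8][N:5]=[CH:9][C@@H:6]1C1CC1`, two bonds have to be made, C9-C6 and C8-C4. No bond has to be broken outright, while C6-C4 drops to a single bond. On the left, C9 is the terminal carbon of a triple bond to N5. N5 bears the formal positive charge, and the methylene end C8 bears the formal negative one. In the alkene `C[C:4](C)=[CH:6]C1CC1`, C4 carries two methyl groups, and C6 carries a hydrogen and the cyclopropyl ring. The new bonds therefore tie C9 to the ring-bearing carbon and C8 to the dimethyl carbon. The product `CC1(C)CN=C[C@@H]1C1CC1` is a five-membered ring that holds one nitrogen atom, and that nitrogen is doubly bonded to a neighbouring ring carbon.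

As drawn, from left to right, this step is a 1,3-dipolar cycloaddition of a nitrile ylide to an alkene.

Two questions are open. What does it cost to reach the saddle point of this step, and what energy separates the two sides? How far do those two numbers differ from one level of theory to another?

The saddle point and the minima on both sides were optimised at B3LYP-D3(BJ)/def2-SVP, and every other level in this discussion is a single point on those geometries. The level is B3LYP-D3(BJ)/def2-SVP in the gas phase, the energies are given in electronic energy and a barrier is counted from the separated molecules, unless something else is named. For the climb to the saddle point, the calculation finds a barrier of 9.6 kcal/mol in electronic energy above the separated molecules at B3LYP-D3(BJ)/def2-SVP in the gas phase. The balance of the whole step is a reaction energy that comes to -66.9 kcal/mol in electronic energy between the separate, relaxed molecules of the two sides at B3LYP-D3(BJ)/def2-SVP in the gas phase.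

Three further levels remain. M06-2X/6-31G(d) comes next, and then the two levels that share a basis set, ωB97X-D/def2-TZVP and ωB97M-V/def2-TZVP.

What do the single points at the first of these return? The saddle point stands at a barrier of 10.0 kcal/mol in electronic energy above the separated molecules at M06-2X/6-31G(d)//B3LYP-D3(BJ)/def2-SVP in the gas phase, and the step as a whole shows a reaction energy that comes to -77.7 kcal/mol in electronic energy between the separate, relaxed molecules of the two sides at M06-2X/6-31G(d)//B3LYP-D3(BJ)/def2-SVP in the gas phase. From B3LYP-D3(BJ)/def2-SVP to M06-2X/6-31G(d)//B3LYP-D3(BJ)/def2-SVP the barrier, counted from the separated molecules, moves by 0.4 kcal/mol: the two values count as about the same; both barriers are in electronic energy in the gas phase.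

The same two questions go to the next level. The computed climb is a barrier of 13.8 kcal/mol in electronic energy above the separated molecules at ωB97X-D/def2-TZVP//B3LYP-D3(BJ)/def2-SVP in the gas phase, and the balance of the step is a reaction energy that comes to -72.4 kcal/mol in electronic energy between the separate, relaxed molecules of the two sides at ωB97X-D/def2-TZVP//B3LYP-D3(BJ)/def2-SVP in the gas phase. From B3LYP-D3(BJ)/def2-SVP to ωB97X-D/def2-TZVP//B3LYP-D3(BJ)/def2-SVP the barrier, counted from the separated molecules, rises by 4.2 kcal/mol; both barriers are in electronic energy in the gas phase.

One level is left. Its single points yield a barrier of 12.2 kcal/mol in electronic energy above the separated molecules at ωB97M-V/def2-TZVP//B3LYP-D3(BJ)/def2-SVP in the gas phase, beside a reaction energy that comes to -74.3 kcal/mol in electronic energy between the separate, relaxed molecules of the two sides at ωB97M-V/def2-TZVP//B3LYP-D3(BJ)/def2-SVP in the gas phase. From B3LYP-D3(BJ)/def2-SVP to ωB97M-V/def2-TZVP//B3LYP-D3(BJ)/def2-SVP the barrier, counted from the separated molecules, rises by 2.6 kcal/mol; both barriers are in electronic energy in the gas phase.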